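Notes to self on a blind forecast for one rearrangement step. What the forecaster could see: the two structures, the list of bonds that change, the level, the medium, and what was asked. What it could not see: any number from the calculation.

The reactant is `C[C@:2](OC(F)(F)F)([CH2:5][CH:7]=[CH2:4])[CH:9]=[CH2:6]` and the product is `C/[C:2](OC(F)(F)F)=[CH:9]\[CH2:6][CH2:4][CH:7]=[CH2:5]`. C2 is a quaternary carbon. It carries a methyl group, a trifluoromethoxy group, the vinyl group made of C9 and C6, and the allyl chain that runs from C5 through C7 to C4. Reading the two drawings side by side, C5-C2 breaks. C4-C6 forms between the two terminal alkene carbons. C2-C9 rises to a double bond, and so does C7-C5. C9-C6 drops to a single bond, and so does C4-C7. The reacting atoms make a ring of six at the transition state, in the chair shape.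

Now the reasoning. The forecaster reasoned that the methyl group and the trifluoromethoxy group on C2 should both stabilise partial radical or cationic character at that carbon. From this it expected the breaking bond to be stretched further than the forming one at the transition state. The forecaster thought the oxygen of the trifluoromethoxy group would be a weakened donor, since the fluorines should pull on its lone pairs. The barrier was therefore expected to come out somewhat under the one for an unsubstituted diene, by a moderate margin. The forecaster judged that the reaction should release energy, which would pull the transition state toward the reactant side, but it concluded that the long partial bonds on both sides would keep it central.

On to the optimised saddle point, geometry before energy. For the forming bond the structure has a C4-C6 distance of 2.14 Å at the transition state, and the forecast of 2.15 Å for C4-C6 came out 0.01 Å too long, which counts as a hit. The breaking bond starts from a C5-C2 distance of 1.55 Å at the reactant end of the path. At the saddle point there is a C5-C2 distance of 2.10 Å at the transition state. For this second length, the forecast of 2.25 Å for C5-C2 came out 0.15 Å too long, which counts as a hit.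

Next question: how far have the two bonds come? A convention to fix beforehand: by bond order is meant the Wiberg bond order in the IAO basis, by charge the IAO charge, at B3LYP-D3(BJ)/def2-SVP. The calculation finds that C4-C6 stands at 44% of its change in bond order at the transition state, while C5-C2 stands at 53% of its change in bond order. Also worth noting down, on average the two forming and breaking bonds stand at 49% of their change in bond order. The blind forecast that the transition state would be central holds: this is a central transition state.

Last, the height of the saddle point. Convention for my energies: energies are given in electronic energy at M06-2X/def2-TZVP//B3LYP-D3(BJ)/def2-SVP in the gas phase, unless something else is named, and a barrier is counted from the reactant at its lowest located minimum. The climb comes out as a barrier in electronic energy above the reactant at its lowest located minimum at M06-2X/def2-TZVP//B3LYP-D3(BJ)/def2-SVP in the gas phase that comes to 37.1 kcal/mol. On the energy side, the blind forecast of 29.0 kcal/mol for the barrier in electronic energy above the reactant at its lowest located minimum at M06-2X/def2-TZVP//B3LYP-D3(BJ)/def2-SVP in the gas phase came out 8.1 kcal/mol too low.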